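Notes to self on the step `C[C:1]#[N+:4][O-:7].CO/[CH:2]=[CH:8]/[N+](=O)[O-]>>CO[C@H:2]1[O:7][N:4]=[C:1](C)[C@@H:8]1[N+](=O)[O-]`. Start with what is drawn. In `C[C:1]#[N+:4][O-:7]` the carbon C1 carries a methyl group and is triply bonded to N4, which has a formal positive charge; O7 sits at the end with a formal negative charge. In `CO/[CH:2]=[CH:8]/[N+](=O)[O-]` the double bond C8-C2 has a methoxy group on C2 and a nitro group on C8, on opposite sides. C1-C8 forms and O7-C2 forms, so a ring closes. The product `CO[C@H:2]1[O:7][N:4]=[C:1](C)[C@@H:8]1[N+](=O)[O-]` is a five-membered ring that keeps the methyl, nitro and methoxy groups on neighbouring ring carbons. In the same step C1-N4 drops to a double bond and C8-C2 drops to a single bond.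

Before any number, the blind view. The forecaster reasoned that the methoxy group pushes electrons into the double bond while the nitro group pulls them out. It reasoned that the dipole carbon would pair with the nitro-bearing carbon, and that the dipole oxygen would pair with the methoxy-bearing one. This complementarity was expected to keep the climb at the low end of what activated additions of this kind show. The methyl group on the dipole carbon was expected to add slight resistance. For the reaction energy, the forecaster argued that two pi bonds would be traded for two sigma bonds, so a strong release of energy was expected.

Convention for what comes next: energies are given in electronic energy at ωB97M-V/def2-TZVP//B3LYP-D3(BJ)/def2-SVP in the gas phase, unless something else is named, and a barrier is counted from the separated molecules. For the saddle point, where the reacting atoms make a ring of five atoms, the calculation finds a barrier of 10.5 kcal/mol in electronic energy above the separated molecules at ωB97M-V/def2-TZVP//B3LYP-D3(BJ)/def2-SVP in the gas phase. The blind forecast of 9.0 kcal/mol for the barrier in electronic energy above the separated molecules at ωB97M-V/def2-TZVP//B3LYP-D3(BJ)/def2-SVP in the gas phase came out 1.5 kcal/mol too low, which counts as a hit. On the overall energy change, the blind forecast of -45.0 kcal/mol for the reaction energy in electronic energy between the separate, relaxed molecules of the two sides at ωB97M-V/def2-TZVP//B3LYP-D3(BJ)/def2-SVP in the gas phase came out 2.9 kcal/mol too high.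

Now the same saddle point in other kinds of energy. With zero-point energy, going from electronic energy to electronic energy with zero-point energy at B3LYP-D3(BJ)/def2-SVP in the gas phase moves the barrier, counted from the separated molecules, by 0.5 kcal/mol, which counts as about the same. For the enthalpy, going from electronic energy to enthalpy at B3LYP-D3(BJ)/def2-SVP in the gas phase moves the barrier, counted from the separated molecules, by 0.0 kcal/mol, which counts as about the same. The free energy of activation is the difference in Gibbs energy between the saddle point and the starting molecules, thermal and entropic terms included. In that kind the computed value is a barrier of 22.8 kcal/mol in free energy (harmonic, 1 atm) above the separated molecules at ωB97M-V/def2-TZVP//B3LYP-D3(BJ)/def2-SVP in the gas phase. With the low modes treated differently the result is a barrier of 23.1 kcal/mol in free energy (low modes after Grimme, 1 atm) above the separated molecules at ωB97M-V/def2-TZVP//B3LYP-D3(BJ)/def2-SVP in the gas phase. Changing the standard state as well leaves a barrier of 21.2 kcal/mol in free energy (low modes after Grimme, 1 M) above the separated molecules at ωB97M-V/def2-TZVP//B3LYP-D3(BJ)/def2-SVP in the gas phase.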